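Notes to self on this one. In `C[O:4]/[C:2](O)=[C:9](/N)[C:6]#N>>C[O:4][C:6]#N.N[C:9]#[C:2]O` C2 carries the methoxy oxygen O4 and a hydroxyl group, while C9 carries an amino group and the cyano group, whose carbon is C6. The steps of one class all share one pattern of changing bonds between the same elements; in this step a carbon-oxygen bond forms, a carbon-carbon bond breaks, a carbon-oxygen bond breaks and a carbon-carbon double bond becomes a triple bond; the members are steps that start from one molecule, taken from a public data set and computed anew. In the steps of one class the same bonds change and the same ones share an atom; the members have at most 10 non-hydrogen atoms. The reactant is a single open-chain alkene: its double bond joins C2 and C9, and neither of these carbons bears a hydrogen. O4 also carries a methyl group, and C6 has a triple bond to its nitrogen. O4 and C6 are unbonded in the reactant, with C2 and C9 lying on the path between them. O4-C6 forms, joining the methoxy oxygen to the cyano carbon. C9-C6 breaks, C2-O4 breaks, and the one molecule splits into two. C2-C9 rises to a triple bond. At the saddle point the reacting atoms O4, C2, C9 and C6 form a ring of four atoms. One product is `C[O:4][C:6]#N`, methyl cyanate, in which C6 now bears O4 in place of C9. The other is `N[C:9]#[C:2]O`, an alkyne with the hydroxyl group on C2 and the amino group on C9 as its only substituents. The geometries come from B3LYP-D3(BJ)/def2-SVP; the barriers, electronic energies in the gas phase, count from the minimum at the reactant end of the path. From B3LYP-D3(BJ)/def2-SVP to ωB97M-V/def2-TZVP this step's barrier goes from 85.8 kcal/mol to 91.7 kcal/mol: by +5.9 kcal/mol. For that change the class's median is +0.3 kcal/mol over 87 steps computed alike; eight of ten lie between -4.0 kcal/mol and +4.1 kcal/mol; this step lies over the upper end of that span. In the median the class hardly moves, by +0.3 kcal/mol: what matters is the allowance; take the barrier at B3LYP-D3(BJ)/def2-SVP of a next step computed alike and add the median of its class; the barrier at ωB97M-V/def2-TZVP should lie within 4.3 kcal/mol of that: in the class itself that held for eight of ten or more of the steps. With nothing added this step's barriers at B3LYP-D3(BJ)/def2-SVP and at ωB97M-V/def2-TZVP lie 5.9 kcal/mol apart; adding the median gives 86.1 kcal/mol and leaves 5.6 kcal/mol: outside the allowance. This step is one of the 87 steps counted.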